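Let us draw the ring of atoms in which the bonds change, and we have to draw it three times over. The reactant is the same every time, `C=CCC(=O)O`, and in each channel the reacting atoms form a ring of four atoms at the transition state. What differs is which four atoms we pick.

In channel 2 we write `C=[CH:3][CH2:5][C:6](=O)[OH:4]>>O=[C:6]=[CH2:5].C=[CH:3][OH:4]`. The ring is C3, C5, C6 and O4, where O4 is the hydroxyl oxygen. C3-O4 forms, C5-C3 breaks and C6-O4 breaks, and we are left with two molecules, `C=C=O` and `C=CO`.

In channel 1 we write `C=[CH:3][CH2:5][C:6](O)=[O:1]>>C=[CH:3][O:1][C:6](O)=[CH2:5]`. Here the carbonyl oxygen O1 takes the place in the ring. C3-O1 forms and C5-C3 breaks. C5-C6 rises to a double bond, C6-O1 drops to a single bond, and the product is one molecule, `C=COC(=C)O`.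

In channel 3 we write `O[C:6](CC=[CH2:10])=[O:1]>>O[C:6]1([OH:1])CC=[CH:10]1`. The ring is C6, O1, H10 and C10, with C10 the terminal vinyl carbon. C6-C10 forms, O1-H10 forms, C10-H10 breaks, and C6-O1 drops to a single bond. The product `OC1(O)C=CC1` holds a carbon ring of four atoms.

What do we want to know? How far has each changing bond come at each saddle point, and how high does each barrier stand?

A word on our measures: the bond orders are of Wiberg's kind, in the IAO basis and the charges are IAO charges, at B3LYP-D3(BJ)/def2-SVP on the data set's geometries.

We take channel 2 to begin with. The optimised saddle point has lengths of 1.62 Å for C3-O4 and 1.66 Å for C5-C3 and 2.21 Å for C6-O4 at the transition state of channel 2. On the two bonds to O4: at the transition state of channel 2, C3-O4 is less advanced than C6-O4. On the two bonds to C3: at the transition state of channel 2, C5-C3 is less advanced than C3-O4. For the charges across the breaking carbon-oxygen bond we find a charge of 0.52 e on C6 at the transition state of channel 2 and a charge of -0.62 e on O4.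

Now channel 1. Its saddle point shows lengths of 1.76 Å for C3-O1 and 2.07 Å for C5-C3 at the transition state of channel 1. For the pair of bonds at C3, at the transition state of channel 1, C5-C3 and C3-O1 are about equally far along. The oxygen that takes up C3 carries a charge of -0.39 e on O1 at the transition state of channel 1.

Now channel 3. Here the geometry has lengths of 2.34 Å for C6-C10 and 1.05 Å for O1-H10 and 1.81 Å for C10-H10 at the transition state of channel 3. Against the new carbon-carbon bond we can set both bonds of H10: at the transition state of channel 3, C6-C10 is less advanced than O1-H10, and at the transition state of channel 3, C10-H10 is further along than C6-C10. The carbon that gives up H10 carries a charge of -0.51 e on C10 at the transition state of channel 3, and the hydrogen itself a charge of 0.34 e on H10.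

Where does each saddle point stand between its two sides? In the calculation, the transition state is central in all three channels.

Now we need energies, and for those energies are given in electronic energy at B3LYP-D3/TZVP in the gas phase, unless something else is named, and a barrier is counted from the reactant as the data set optimised it on its own. The energies are the RGD1 data set's own, at B3LYP-D3/TZVP; the set assigned each saddle point to its reaction with a trained classifier and reports no path followed from any of them at a DFT level; bond orders and charges are ours, at B3LYP-D3(BJ)/def2-SVP on the data set's geometries.

The barriers of the three channels come out, in rising order of the barrier in electronic energy at B3LYP-D3/TZVP in the gas phase (above the reactant as the data set optimised it on its own): channel 1, 90.6 kcal/mol, and channel 3, 90.8 kcal/mol, about the same; channel 2, 96.7 kcal/mol. For channels 1 and 2 side by side, the barrier in electronic energy at B3LYP-D3/TZVP in the gas phase (above the reactant as the data set optimised it on its own) of channel 2 lies 6.1 kcal/mol above that of channel 1. For channels 1 and 3, the barrier in electronic energy at B3LYP-D3/TZVP in the gas phase (above the reactant as the data set optimised it on its own) of channel 3 and that of channel 1 lie 0.2 kcal/mol apart, which counts as about the same.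

No winner is named among these channels: the data set holds further channels from this reactant that are not told here.

And what does each product side come to? The reaction energies stand, in rising order of the reaction energy in electronic energy at B3LYP-D3/TZVP in the gas phase (between the molecules of the two sides, each as the data set optimised it on its own): channel 1, 34.5 kcal/mol; channel 2, 40.9 kcal/mol; channel 3, 42.2 kcal/mol.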